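To see which bonds have to be made and broken between the named atoms, start from the drawing: `C=[C:9]=[CH:7][C:3](=C)[C:8](C)(C)[CH3:5]>>C[C:8](C)=[CH2:5].C=[CH:9][CH:7]=[C:3]=C`. The bonds that change in this step: a carbon-hydrogen bond forms, a carbon-carbon bond breaks, a carbon-hydrogen bond breaks, two carbon-carbon single bonds become double bonds and a carbon-carbon double bond becomes a single bond; the members of its class, steps that start from one molecule, drawn from two public data sets and recomputed here, share this pattern. Of a structure only the changing bonds, and which of them have an atom in common, decide on membership; 10 non-hydrogen atoms is the largest member's size. C9-H5 has to be made, while C5-H5 and C8-C3 have to be broken. The starting molecule is a hydrocarbon of nine carbons, and one end of it is an allene: a terminal methylene double-bonded to C9, and C9 double-bonded to C7. C9 carries no hydrogen. C7 carries one hydrogen and a single bond to C3. C3 bears a methylene by a double bond and a tert-butyl group through C8-C3. C8 is the quaternary carbon of that group, with two methyl groups beside C5, and C5 is the third methyl carbon, where H5 is one of three hydrogens. At the saddle point the reacting atoms C9, H5, C5, C8, C3 and C7 form a ring of six atoms. C8-C5 rises to a double bond, C3-C7 rises to a double bond and C7-C9 drops to a single bond. Two molecules result. C8 and C5 end up in isobutene, `[CH2:5]=[C:8](C)C`, with C5 now a methylene end. The other product, `C=[C:3]=[CH:7][CH:9]=C`, is a chain of five carbons in which C9 now bears the former H5 and the allene runs from C7 through C3 to the methylene on C3. Gas phase, electronic energies, barriers from the minimum at the reactant end of the path; the geometries come from B3LYP-D3(BJ)/def2-SVP. At B3LYP-D3(BJ)/def2-SVP this step's barrier is 64.7 kcal/mol, at ωB97M-V/def2-TZVP 73.7 kcal/mol: a move by +9.0 kcal/mol. Over 50 steps of the class, computed alike, that change has a median of +6.9 kcal/mol; its middle eight tenths run from +5.2 kcal/mol to +10.1 kcal/mol: this step lies inside that span. For a next step computed alike expect the barrier at ωB97M-V/def2-TZVP within 3.2 kcal/mol of its barrier at B3LYP-D3(BJ)/def2-SVP plus the class's median: in the class itself that held for eight of ten or more of the steps. This step itself: 64.7 kcal/mol at B3LYP-D3(BJ)/def2-SVP against 73.7 kcal/mol at ωB97M-V/def2-TZVP, 9.0 kcal/mol apart; with the median added 71.6 kcal/mol, 2.1 kcal/mol apart: within the allowance. This step belongs to the 50 steps counted.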